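Reading the drawing `FC(F)(F)[C@@H:2]([CH:7]=[CH2:6])[O:5][C:1](C(F)(F)F)=[NH:9]>>FC(F)(F)/[CH:2]=[CH:7]/[CH2:6][NH:9][C:1](C(F)(F)F)=[O:5]`, groups first: one trifluoromethyl group sits on C2 and another on C1. The step drawn here, read from left to right, is a [3,3]-sigmatropic rearrangement of an allylic imidate to an amide (the Overman type). The left side is the allylic imidate. C2 is a stereocentre: it carries its trifluoromethyl group, one hydrogen, O5 and a vinyl group, C7 with C6 as the methylene end. O5 links C2 to C1, and C1 is double-bonded to N9, which bears one hydrogen. The right side is the amide, an open chain in which N9 sits between C1 and C6. The new bond there is N9-C6, and O5-C2 is gone. C1-O5 rises to a double bond, the carbonyl of the amide, while N9-C1 drops to a single bond. C2-C7 rises to a double bond, drawn trans, with the trifluoromethyl group on C2 and C6 on opposite sides of it, and C7-C6 drops to a single bond. C2 is an alkene carbon on this side, and the stereocentre of the left side is gone. By reaction energy is meant the difference between the reactant and the product, each at its lowest located minimum; both levels are run on one set of geometries, from B3LYP-D3(BJ)/def2-SVP; electronic energies in the gas phase are used throughout. This step's reaction energy is -21.5 kcal/mol at B3LYP-D3(BJ)/def2-SVP and -18.5 kcal/mol at ωB97M-V/def2-TZVP: a shift of +3.0 kcal/mol. For this class (279 counted steps), the same change of level shifts the reaction energy by +2.6 kcal/mol in the median, by +0.6 kcal/mol to +4.7 kcal/mol in eight of ten; among those counted, this step lies inside that span. For a further step in this class, add 2.6 kcal/mol to its reaction energy at B3LYP-D3(BJ)/def2-SVP to estimate the one at ωB97M-V/def2-TZVP, usually to within 2.1 kcal/mol (how far that span reaches from its median); that margin is on the change of level alone. On this step: -21.5 kcal/mol plus 2.6 kcal/mol gives -18.9 kcal/mol, against -18.5 kcal/mol at ωB97M-V/def2-TZVP; the difference, 0.4 kcal/mol, is inside the margin.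

How often such an estimate holds was counted on some computed cases of the class; for further cases it may hold less often.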